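Start with what hangs on the four reacting atoms in `C/[N:1]=[CH:7]\[C:8](O)=[C:4](C)C`. N1 carries a methyl group and is double-bonded to C7, which bears only a hydrogen. C7 is joined to C8, the carbon with the hydroxyl group, and C8 is double-bonded to C4, which carries two methyl groups. So the chain from N1 through C7 and C8 to C4 is a run of two double bonds with a single bond between them. In the product `C[N:1]1[C:4](C)(C)[C:8](O)=[CH:7]1` the two ends of that chain are tied to each other, and a four-membered ring results. C4-N1 forms. C8-C4 drops to a single bond. C8-C7 rises to a double bond. C7-N1 drops to a single bond. Nothing is cut loose.

What would one make of this from the drawings alone? The forecaster reasoned that one new single bond forms while the double bonds shift along the chain, so the path should go over one hump with no stop on the way. The forecaster thought the closure would cost energy overall, since an open conjugated chain is traded for a small ring. From that cost it inferred that the transition state would sit late on the path. The forecaster judged that the methyl groups on C4 should help ring closure slightly, and that the hydroxyl group on C8 should do little either way. The forecaster argued that nitrogen in the chain should ease the closure somewhat, but that the cost of the ring should push the barrier up again.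

Now to the computed path, followed from the open chain toward the ring. Two conventions are needed for it: unless something else is named, an energy here is an electronic energy at B3LYP-D3(BJ)/def2-SVP in the gas phase, and a barrier is counted from the minimum at the reactant end of the path, and the bond orders are of Wiberg's kind, in the IAO basis and the charges are IAO charges.

The thing to watch is the gap between the two chain ends, at the top of the climb. There, 53% into the stretch of the path in which the bonds change, the electronic energy at B3LYP-D3(BJ)/def2-SVP in the gas phase stands at 57.0 kcal/mol above the minimum at the reactant end of the path; C4-N1 is 2.21 Å long (bond order 0.51). The climb itself comes out as a barrier of 57.0 kcal/mol in electronic energy above the minimum at the reactant end of the path at B3LYP-D3(BJ)/def2-SVP in the gas phase. A second functional on the same geometries gives a barrier of 59.4 kcal/mol in electronic energy above the minimum at the reactant end of the path at ωB97M-V/def2-TZVP//B3LYP-D3(BJ)/def2-SVP in the gas phase. On the height of the hump: the blind forecast of 41.0 kcal/mol for the barrier in electronic energy above the minimum at the reactant end of the path at B3LYP-D3(BJ)/def2-SVP in the gas phase was 16.0 kcal/mol too low.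

Where on the path does that top lie? The blind forecast that the transition state would be late does not hold: judged by how far the bond changes have come, the transition state is central.

Next, look at the same pair of atoms at the far end of the stretch, where the ring is taking its final form. In the calculation, 100% into the stretch of the path in which the bonds change, the electronic energy at B3LYP-D3(BJ)/def2-SVP in the gas phase stands at 34.0 kcal/mol above the minimum at the reactant end of the path; C4-N1 is 1.67 Å long (bond order 0.88).

That leaves the question of how many humps the path has between these ends. The blind forecast that the path would run in one stage holds: the path runs in one stage.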